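Which bonds change in this reaction, between which labelled atoms, and what does each reacting atom bear on either side of the arrow?

In `Clc1ccc(/[CH:8]=[CH:2]/[CH2:6][SiH3:4])cc1>>Clc1ccc([C@@H:8]([SiH3:4])[CH:2]=[CH2:6])cc1`, the silyl group Si4 sits on the methylene carbon C6, next to the alkene carbon C2, and the other alkene carbon, C8, bears the chlorophenyl ring. As drawn, from left to right, this step is a 1,3-silyl shift of an allylsilane.

The reacting atoms are Si4 and a chain of three carbons, with C2 joined to both C6 and C8. In the reactant, C2 and C8 are linked by a double bond, drawn trans: the aryl ring on C8 and C6 on C2 stand on opposite sides of it. C2 and C8 each carry one hydrogen. C6 carries two hydrogens beside its bonds to Si4 and C2. Si4 carries three hydrogens, and these stay on silicon on both sides of the arrow. The chlorine stands para to C8 on the aryl ring, and neither the chlorine nor the ring takes part in any bond change.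

Four bonds change. Si4-C6 breaks. Si4-C8 forms. C6-C2 rises to a double bond. C2-C8 drops to a single bond. Every carbon in the chain keeps the hydrogens it had.

What is new in the product is the Si4-C8 bond and a terminal double bond: C8 now bears Si4, one hydrogen, the aryl ring and C2, and is a stereocentre as drawn, while C6 is a terminal methylene carbon with two hydrogens.

Both barriers count from the reactant at its lowest located minimum, at B3LYP-D3(BJ)/def2-SVP in the gas phase, with geometries and harmonic frequencies of that level; in this class one molecule passes through the saddle point. The energy that vibrations keep at absolute zero, the zero-point energy, differs between starting point and saddle point: that difference is added. 48.1 kcal/mol in electronic energy, 47.1 kcal/mol with zero-point energy: a correction of -1.0 kcal/mol. 145 reactions of the class are counted: their median correction is -1.1 kcal/mol, and four of five run from -1.3 kcal/mol to -0.9 kcal/mol. For a further reaction of the class: its electronic barrier less 1.1 kcal/mol, margin 0.2 kcal/mol: enough in at least four of five counted reactions. Here: 48.1 kcal/mol less 1.1 kcal/mol leaves 47.0 kcal/mol, against 47.1 kcal/mol computed: 0.1 kcal/mol apart, inside the margin.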